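The bonds to be made and broken are read from the reaction as drawn, `[N-:4]=[N+:5]=[O:9].COc1ccccc1C[C:3]#[CH:8]>>COc1ccccc1C[c:3]1[o:9][n:5][n:4][cH:8]1`. The step drawn here, read from left to right, is a 1,3-dipolar cycloaddition of nitrous oxide to an alkyne. O9-C3 and N4-C8 are the two new bonds, and none of the drawn connections between atoms is broken outright. Nitrous oxide, `[N-:4]=[N+:5]=[O:9]`, is a chain of three atoms with double bonds drawn along it: N4 at one end with the formal negative charge, N5 in the middle with the formal positive charge, and O9 at the other end. The alkyne, `[CH:8]#[C:3]Cc1ccccc1OC`, has C3 and C8 joined by a triple bond. C8 is the terminal carbon and bears one hydrogen. C3 bears a methylene group, which links it to a benzene ring with a methoxy group on the ring carbon next to the point of attachment. The product, `COc1ccccc1C[c:3]1[cH:8][n:4][n:5][o:9]1`, holds a new ring of five atoms, running C3, O9, N5, N4, C8 and back to C3. Written with alternating bonds, that ring has C3-C8 as a double bond, and O9-N5 drops to a single bond. The formal charges on N4 and N5 are absent from the product. The methylene group now links the new ring to the benzene ring. The geometries come from B3LYP-D3(BJ)/def2-SVP and stay the same at both levels; a reaction energy is the difference between the separate, relaxed molecules of the two sides; all energies are electronic energies in the gas phase. This step's reaction energy reads -48.4 kcal/mol at B3LYP-D3(BJ)/def2-SVP and -42.9 kcal/mol at B3LYP-D3(BJ)/def2-TZVP: a shift of +5.5 kcal/mol. For this class (56 counted steps), the median shift is +5.8 kcal/mol, with eight of ten between +5.3 kcal/mol and +6.7 kcal/mol; this step is among those counted and lies inside that span. For a further step of this class, add 5.8 kcal/mol to the value at B3LYP-D3(BJ)/def2-SVP, and the result estimates its reaction energy at B3LYP-D3(BJ)/def2-TZVP, usually to within 0.9 kcal/mol, as far as that span reaches from the median; it is the shift's spread that the margin measures: how near either level comes to the true value is another matter. Worked on this step, -48.4 kcal/mol plus 5.8 kcal/mol makes -42.6 kcal/mol; the calculation at B3LYP-D3(BJ)/def2-TZVP has -42.9 kcal/mol, a gap of 0.3 kcal/mol, inside the margin.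

How often such an estimate holds was counted on some computed cases of the class; for further cases it may hold less often.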